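Bonds to make and break in `CS[C:4]([O:5][CH2:9][C:8](C(F)F)=[CH2:6])=[S:3]>>CS[C:4](=[O:5])[S:3][CH2:6][C:8](C(F)F)=[CH2:9]`: make S3-C6, break O5-C9. The step drawn here, read from left to right, is a [3,3] rearrangement of an O-allylic thiono compound to the S-allylic thiolo compound, drawn as one step.

On the left side, C4 is the carbon of a thiocarbonyl group: it has a double bond to S3, a single bond to O5 and a methylthio group. The two sulfurs of the reactant differ: S3 is terminal, and the methylthio sulfur lies between C4 and a methyl carbon. O5 joins C4 to the methylene carbon C9. C9 is bonded to C8, which carries a difluoromethyl group and a double bond to the terminal methylene carbon C6. The difluoromethyl carbon bears two fluorines and one hydrogen. On the right side, C4 is a carbonyl carbon with a double bond to O5, flanked by two sulfurs: S3 and the methylthio sulfur. S3 joins C4 to the methylene carbon C6, and C6 is bonded to C8, which has its double bond to the terminal methylene carbon C9. Across the step, C4-O5 rises to a double bond and S3-C4 drops to a single bond. C9-C8 rises to a double bond and C8-C6 drops to a single bond.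

The geometries come from B3LYP-D3(BJ)/def2-SVP and stay the same at both levels; the comparison is of electronic energies in the gas phase; a reaction energy is the difference between the reactant and the product, each at its lowest located minimum. This step's reaction energy is -13.8 kcal/mol at B3LYP-D3(BJ)/def2-SVP and -15.8 kcal/mol at ωB97M-V/def2-TZVP; that is a shift of -2.0 kcal/mol. Over 344 counted steps of this class, the median shift is -1.3 kcal/mol, with eight of ten between -1.9 kcal/mol and -0.8 kcal/mol; among those counted, this step lies under that span. On a further step of the class, the class's rule gives that step's reaction energy at ωB97M-V/def2-TZVP as the one at B3LYP-D3(BJ)/def2-SVP less 1.3 kcal/mol; 0.6 kcal/mol is the margin, that span's farthest reach from its median; the margin is on the shift between the two levels alone, not on how accurate either level is. Applied to this step, the rule turns -13.8 kcal/mol into -15.1 kcal/mol (less 1.3 kcal/mol), where ωB97M-V/def2-TZVP gives -15.8 kcal/mol, 0.7 kcal/mol away, outside the margin.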